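A: Take the groups in `Br/[C:6]([CH3:9])=[CH:4]/[CH:7]=[O:2]>>Br[C:6](=[CH2:9])/[CH:4]=[CH:7]\[OH:2]`. Bromine sits on C6, and C6 also carries the methyl carbon C9, which holds H9. C6 is double-bonded to C4, C4 is joined to C7, and C7 bears the carbonyl oxygen O2.

B: What has to change between the two ends?

A: H9-C9 breaks and H9-O2 forms. C9-C6 rises to a double bond, C6-C4 drops to a single bond, C4-C7 rises to a double bond and C7-O2 drops to a single bond. Bromine stays on C6 on both sides.

A: The step drawn here, read from left to right, is a [1,5] sigmatropic shift of hydrogen from a methyl group, cis to the carbonyl group, to the oxygen of an enone or enal, giving a dienol.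

B: Where do the structures come from?

A: The saddle point and the minima on both sides were optimised at B3LYP-D3(BJ)/def2-SVP, and each other level is a single point on those geometries.

B: Then three questions. How high is the barrier at that level? How large is the reaction energy? And how far do the numbers differ from level to level?

A: What follows is electronic energy at B3LYP-D3(BJ)/def2-SVP in the gas phase, with each barrier counted from the reactant at its lowest located minimum, wherever nothing else is named. The calculation gives a 27.1 kcal/mol barrier at B3LYP-D3(BJ)/def2-SVP in the gas phase, in electronic energy, above the reactant at its lowest located minimum. The dienol on the right comes with an 8.7 kcal/mol reaction energy at B3LYP-D3(BJ)/def2-SVP in the gas phase, in electronic energy, between the reactant and the product, each at its lowest located minimum.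

B: Now the same geometries with a basis set other than that of the optimisation. What comes out?

A: The saddle point carries a 30.8 kcal/mol barrier at B3LYP/6-31G(d)//B3LYP-D3(BJ)/def2-SVP in the gas phase, in electronic energy, above the reactant at its lowest located minimum. The dienol comes with a 14.0 kcal/mol reaction energy at B3LYP/6-31G(d)//B3LYP-D3(BJ)/def2-SVP in the gas phase, in electronic energy, between the reactant and the product, each at its lowest located minimum. Going from B3LYP-D3(BJ)/def2-SVP to B3LYP/6-31G(d)//B3LYP-D3(BJ)/def2-SVP, in electronic energy in the gas phase, raises the barrier, counted from the reactant at its lowest located minimum, by 3.7 kcal/mol.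

B: Keep that basis set and change the functional. What comes out then?

A: On those geometries the calculation yields a 31.6 kcal/mol barrier at M06-2X/6-31G(d)//B3LYP-D3(BJ)/def2-SVP in the gas phase, in electronic energy, above the reactant at its lowest located minimum. For the dienol it yields a 12.3 kcal/mol reaction energy at M06-2X/6-31G(d)//B3LYP-D3(BJ)/def2-SVP in the gas phase, in electronic energy, between the reactant and the product, each at its lowest located minimum. Going from B3LYP-D3(BJ)/def2-SVP to M06-2X/6-31G(d)//B3LYP-D3(BJ)/def2-SVP, in electronic energy in the gas phase, raises the barrier, counted from the reactant at its lowest located minimum, by 4.5 kcal/mol.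

B: Back to the basis set of the optimisation, with another functional. What then?

A: On the same geometries the calculation arrives at a 25.4 kcal/mol barrier at PBE0-D3(BJ)/def2-SVP//B3LYP-D3(BJ)/def2-SVP in the gas phase, in electronic energy, above the reactant at its lowest located minimum. The dienol comes with an 8.3 kcal/mol reaction energy at PBE0-D3(BJ)/def2-SVP//B3LYP-D3(BJ)/def2-SVP in the gas phase, in electronic energy, between the reactant and the product, each at its lowest located minimum. Going from B3LYP-D3(BJ)/def2-SVP to PBE0-D3(BJ)/def2-SVP//B3LYP-D3(BJ)/def2-SVP, in electronic energy in the gas phase, lowers the barrier, counted from the reactant at its lowest located minimum, by 1.7 kcal/mol.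

B: One level remains, with a functional and a basis set of its own. What does it give?

A: The saddle point carries a 29.3 kcal/mol barrier at ωB97M-V/def2-TZVP//B3LYP-D3(BJ)/def2-SVP in the gas phase, in electronic energy, above the reactant at its lowest located minimum. The dienol comes with an 8.6 kcal/mol reaction energy at ωB97M-V/def2-TZVP//B3LYP-D3(BJ)/def2-SVP in the gas phase, in electronic energy, between the reactant and the product, each at its lowest located minimum. Going from B3LYP-D3(BJ)/def2-SVP to ωB97M-V/def2-TZVP//B3LYP-D3(BJ)/def2-SVP, in electronic energy in the gas phase, raises the barrier, counted from the reactant at its lowest located minimum, by 2.2 kcal/mol.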